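In the step `C=[C:1]=[C:4](N)[C:5](C)(O)[OH:9]>>C=[C:1]([OH:9])/[C:4](N)=[C:5](\C)O`, which bonds have to be made and broken, and what does the calculation give for its barrier? The steps of one class all share one pattern of changing bonds between the same elements; in this step a carbon-oxygen bond forms, a carbon-oxygen bond breaks, a carbon-carbon single bond becomes a double bond and a carbon-carbon double bond becomes a single bond; the members are steps that start from one molecule, taken from two public data sets and computed anew. Membership goes by the changing bonds and by which of them share an atom, not by what else the molecule bears; the largest member has 10 non-hydrogen atoms.

The bond to be made is C1-O9, and the bond to be broken is C5-O9. The reactant is an allene: a terminal methylene group is double-bonded to C1, and C1 is double-bonded to C4. C1, the central carbon of the allene, bears neither a hydrogen nor a substituent. C4 carries an amino group and a single bond to C5. C5 is a saturated carbon with four single bonds: one to C4, one to a methyl group and one each to two hydroxyl groups, of which one holds O9. The oxygen O9 therefore starts on C5, two bonds away from C1 along the carbon chain. At the saddle point, C1, C4, C5 and O9 form a ring of four atoms. In the same step, C4-C1 drops to a single bond and C4-C5 rises to a double bond. The product is a diene, with the new double bond between C4 and C5 and the new carbon-oxygen bond at C1. C1 now bears the hydroxyl group of O9 on its double bond to the methylene carbon, and C5 bears the methyl group and one hydroxyl group, which makes C1 and C5 both enol carbons.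

The two barriers told here count from the minimum at the reactant end of the path; in this class one molecule passes through the saddle point; all at B3LYP-D3(BJ)/def2-SVP, geometries and harmonic frequencies too, as an ideal gas at 298.15 K and 1 atm. A free energy of activation holds more than the electronic barrier: the changes in zero-point energy and thermal enthalpy, and the entropy change times minus the temperature. A correction of -0.2 kcal/mol leads from this step's barrier of 51.1 kcal/mol in electronic energy to 50.9 kcal/mol in free energy. 284 steps counted for the class: a median correction of -2.2 kcal/mol, four in five between -3.3 kcal/mol and -0.7 kcal/mol; this step's correction lies over that range. With 2.2 kcal/mol taken off, the electronic barrier met the barrier in free energy within 1.5 kcal/mol in at least four of five counted steps; the same serves for a further step of the class. On this step the rule predicts 48.9 kcal/mol, the calculation finds 50.9 kcal/mol, 2.0 kcal/mol away, outside the margin.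

How often such an estimate holds was counted on some computed cases of the class; for further cases it may hold less often.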